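The molecule `FC(F)(F)O[C:3]([CH2:5][CH2:9][CH:1]=[CH2:2])=[CH2:4]` is an open chain of six reacting carbons, C4, C3, C5, C9, C1 and C2. It has a terminal double bond at each end, C3-C4 on one side and C2-C1 on the other. The two methylene carbons C5 and C9 link them. C3 is the only reacting atom with a substituent other than hydrogen or chain carbon: it bears the trifluoromethoxy group through oxygen. C1 carries one hydrogen, and C2 and C4 are methylene ends.

Which bonds must change? C2-C4 forms between the two chain ends, and C9-C5 breaks in the middle of the chain. C1-C9 rises to a double bond, and so does C5-C3. C2-C1 drops to a single bond, and C3-C4 drops to a single bond as well. The product `FC(F)(F)O[C:3](=[CH2:5])[CH2:4][CH2:2][CH:1]=[CH2:9]` has the same connectivity as the starting diene, with the trifluoromethoxy group still on C3. At the transition state the reacting atoms form a ring of six atoms, a chair.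

What would one expect from the structures alone? The forecaster reasoned that the oxygen on C3 could give a little through its lone pairs, while the three fluorines should pull the other way. It reasoned that the substituent's net help to the transition state should therefore be small, so the barrier was expected to lie close to that of the unsubstituted diene. The forecaster argued that both sides of the reaction should be equal in energy, since the group was thought to occupy the same position on each. A symmetric chair was therefore expected, in which neither of the two sigma bonds should change before the other. The forecaster concluded that the transition state should lie centrally and that the path should run in a single stage, with no plateau on the way.

Two conventions come before any number. Throughout, energies are given in electronic energy at B3LYP-D3(BJ)/def2-SVP in the gas phase, unless something else is named, and a barrier is counted from the minimum at the reactant end of the path. Also, the charges are IAO charges and the bond orders are of Wiberg's kind, in the IAO basis.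

Where do the chain ends and the central bond stand on the way up? In the calculation, 25% into the stretch of the path in which the bonds change, the electronic energy at B3LYP-D3(BJ)/def2-SVP in the gas phase stands at 21.7 kcal/mol above the minimum at the reactant end of the path; C2-C4 is 2.28 Å long (bond order 0.19), C9-C5 is 1.74 Å long (0.83).

How high is the top? The path's summit amounts to a 31.7 kcal/mol barrier in electronic energy above the minimum at the reactant end of the path at B3LYP-D3(BJ)/def2-SVP in the gas phase. A single-point energy on the same geometries yields a 36.7 kcal/mol barrier in electronic energy above the minimum at the reactant end of the path at ωB97M-V/def2-TZVP//B3LYP-D3(BJ)/def2-SVP in the gas phase. On the height, the blind forecast of 32.0 kcal/mol for the barrier in electronic energy above the minimum at the reactant end of the path at B3LYP-D3(BJ)/def2-SVP in the gas phase was 0.3 kcal/mol too high, which counts as a hit.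

Where on the path does the summit lie? The blind forecast that the transition state would be central holds: judged by how far the bond changes have come, the transition state is central.

Does the path show anything besides one passage over the top? Regarding its shape, the forecast that the path would run in one stage holds: along the path the bonds change in one stage.

What of the sequence of the two sigma bonds? For C2-C4 and C9-C5, the forecast that the two bonds would change together along the path is left without a verdict here.

The last thing to look at is the product end, where the new link between the former chain ends and the gap between the former methylene neighbours can be inspected: 99% into the stretch of the path in which the bonds change, the electronic energy at B3LYP-D3(BJ)/def2-SVP in the gas phase stands at 10.2 kcal/mol above the minimum at the reactant end of the path; C2-C4 is 1.58 Å long (bond order 0.94), C9-C5 is 2.58 Å long (0.06).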